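The bonds that have to be made and broken are read from the labelled reaction `CC(=O)[N-:4][N+:8](C)=[CH2:9].C[C:3](C#N)=[CH2:5]>>CC(=O)[N:4]1[N:8](C)[CH2:9][CH2:5][C@:3]1(C)C#N`. As drawn, from left to right, this step is a 1,3-dipolar cycloaddition of an azomethine imine to an alkene. Two bonds form, C9-C5 and N4-C3. No bond breaks as drawn. C9-N8 drops to a single bond, and C5-C3 drops to a single bond.

The three-atom component is the azomethine imine `[CH2:9]=[N+:8](C)[N-:4]C(C)=O`, and its reacting chain runs N4, N8, C9. N4 carries the formal negative charge and an acetyl group, whose carbonyl carbon is attached directly to that nitrogen. N8 carries the formal positive charge and a methyl group, and it is joined by a double bond to C9. C9 is a methylene end: it bears two hydrogens and no other substituent.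

The other component is the alkene `[CH2:5]=[C:3](C)C#N`, whose double bond joins C5 and C3. C5 is a methylene end with two hydrogens. C3 carries a methyl group and a cyano group, so both substituents of this alkene stand on one carbon and the other carbon has none.

The pairing of the termini can be read from the labels. One new bond links the methylene end C9 to the methylene end C5. The other links N4, the nitrogen with the acetyl group, to C3, the carbon with the methyl and cyano groups.

The product is `CC(=O)[N:4]1[N:8](C)[CH2:9][CH2:5][C@:3]1(C)C#N`, and it contains a five-membered ring. Going round that ring, the atoms are N4, N8, C9, C5 and C3, and every ring bond is single. N4 and N8 are bonded to each other in reactant and product alike. N4 keeps its acetyl group, N8 keeps its methyl group, and neither nitrogen bears a formal charge in the product. C9 and C5 stand in the ring as methylene groups. C3 is a stereocentre with four different neighbours: N4, C5, the methyl carbon and the cyano carbon. The cyano group and the acetyl carbonyl are drawn unchanged from one side of the reaction to the other.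

The drawn structures supply these facts: the atoms that change and the groups on them. The transition state of this step has the endo shape.

Counted from the complex of the two partners, the energies are electronic, at B3LYP-D3(BJ)/def2-SVP in the gas phase; how far a bond has come is measured by the share made of its change in Wiberg bond order from end to end of the path. 12.3 kcal/mol is the barrier, -26.7 kcal/mol the reaction energy. The saddle point has C9-C5 at 2.02 Å (bond order 0.48) and N4-C3 at 2.69 Å (bond order 0.15). The 120 steps of its class, computed alike, have a median of 31% for how far the two forming bonds have come at the saddle point, and eight of ten lie between 27% and 34%; here it is 32% on the mean: this step lies inside that span. Halved at the median of their reaction energies, -37.5 kcal/mol, these steps show a median of 31% at the saddle points of the more downhill half and of 32% in the other half: in this class the two halves do not part clearly; this step is of the less downhill half. Three classes computed alike, in the order of their median reaction energies, each with that median and with the median of how far the bonds have come at its saddle points: this step's class, 120 steps: -37.5 kcal/mol, 31%; a 1,3-dipolar cycloaddition of a diazo compound to an alkene, 657 steps: -23.3 kcal/mol, 34%; a [1,5]-sigmatropic shift of a silyl group around a cyclopentadiene ring, 152 steps: +1.4 kcal/mol, 51%. At the more reliable ωB97M-V/def2-TZVP the median reaction energy for the 1,3-dipolar cycloaddition of a diazo compound to an alkene would be about -31 kcal/mol in place of -23.3 kcal/mol.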